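Could you walk me through how high the barrier is for this azide and this alkene, and how far the number differs from one level of theory to another?

Gladly, and let us begin with the drawing, `COC(=O)[N:6]=[N+:1]=[N-:9].COC[C:3](C)=[CH2:7]>>COC[C@@:3]1(C)[N:6](C(=O)OC)[N:1]=[N:9][CH2:7]1`, looking at what sits on and around the reacting atoms. N6 carries the methoxycarbonyl group and is bonded to N1, which bears the positive formal charge; N9, at the end of the chain, bears the negative one. On the other molecule, C3 carries a methyl group and a methoxymethyl group, and C7 is a methylene end. Reading across the arrow, N6-C3 is a new bond and N9-C7 is a new bond, so two bonds form and the product holds a ring of five atoms. N6-N1 drops to a single bond, and C3-C7 drops to a single bond. The methoxycarbonyl group stays on N6, and C3 keeps its methyl and methoxymethyl groups.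

The step drawn here, read from left to right, is a 1,3-dipolar cycloaddition of an azide to an alkene.

At the saddle point the reacting atoms C3, N6, N1, N9 and C7 form a ring of five atoms. That saddle point and the minima on both sides were optimised at B3LYP-D3(BJ)/def2-SVP, and every other level you will meet here is a single point on those optimised structures. So two questions are open. How high does the saddle point stand at each level? And how far apart do those numbers lie?

Here the level is B3LYP-D3(BJ)/def2-SVP in the gas phase, energies are told in electronic energy and a barrier is measured from the separated molecules, save where something else is named. The step has a barrier of 10.1 kcal/mol in electronic energy above the separated molecules at B3LYP-D3(BJ)/def2-SVP in the gas phase.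

Now take the other levels, one name after another. First comes a barrier of 19.0 kcal/mol in electronic energy above the separated molecules at B3LYP/def2-SVP//B3LYP-D3(BJ)/def2-SVP in the gas phase. Next in line stands a barrier of 20.5 kcal/mol in electronic energy above the separated molecules at M06-2X/def2-TZVP//B3LYP-D3(BJ)/def2-SVP in the gas phase. The remaining name comes with two basis sets. One of them carries a barrier of 16.9 kcal/mol in electronic energy above the separated molecules at ωB97X-D/6-311+G(d,p)//B3LYP-D3(BJ)/def2-SVP in the gas phase. The other carries a barrier of 20.4 kcal/mol in electronic energy above the separated molecules at ωB97X-D/def2-TZVP//B3LYP-D3(BJ)/def2-SVP in the gas phase.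

What about the two ends of the step, product against starting molecules? Keep the same order, beginning at the geometry's own level, which has a reaction energy of -32.5 kcal/mol in electronic energy between the separate, relaxed molecules of the two sides at B3LYP-D3(BJ)/def2-SVP in the gas phase. Next comes a reaction energy of -24.4 kcal/mol in electronic energy between the separate, relaxed molecules of the two sides at B3LYP/def2-SVP//B3LYP-D3(BJ)/def2-SVP in the gas phase. The calculation continues with a reaction energy of -30.7 kcal/mol in electronic energy between the separate, relaxed molecules of the two sides at M06-2X/def2-TZVP//B3LYP-D3(BJ)/def2-SVP in the gas phase. The two remaining entries are a reaction energy of -35.0 kcal/mol in electronic energy between the separate, relaxed molecules of the two sides at ωB97X-D/6-311+G(d,p)//B3LYP-D3(BJ)/def2-SVP in the gas phase and a reaction energy of -31.0 kcal/mol in electronic energy between the separate, relaxed molecules of the two sides at ωB97X-D/def2-TZVP//B3LYP-D3(BJ)/def2-SVP in the gas phase.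

Now set the barriers beside the geometry's own level, and go slowly. Start with the dispersion term that this level carries. At B3LYP-D3(BJ)/def2-SVP, in electronic energy, the D3(BJ) dispersion term lowers the barrier, counted from the separated molecules, by 8.9 kcal/mol. Then take the next name on our way. Going from B3LYP-D3(BJ)/def2-SVP to M06-2X/def2-TZVP//B3LYP-D3(BJ)/def2-SVP, in electronic energy in the gas phase, raises the barrier, counted from the separated molecules, by 10.4 kcal/mol. The remaining name follows, with its first basis set. Going from B3LYP-D3(BJ)/def2-SVP to ωB97X-D/6-311+G(d,p)//B3LYP-D3(BJ)/def2-SVP, in electronic energy in the gas phase, raises the barrier, counted from the separated molecules, by 6.8 kcal/mol. Its other basis set closes our walk. Going from B3LYP-D3(BJ)/def2-SVP to ωB97X-D/def2-TZVP//B3LYP-D3(BJ)/def2-SVP, in electronic energy in the gas phase, raises the barrier, counted from the separated molecules, by 10.3 kcal/mol.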